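Notes to self on the cyano shift that closes a three-membered lactam. The forecaster's first thought on seeing the structures was that a cyano group would move from one carbon to another while a small ring closes.

What the drawing says, before any reasoning. The reactant is `C/[C:3](N[C:9](=O)[C:1]#N)=[CH:5]/N` and the product is `C[C:3]1([CH:5](N)[C:1]#N)N[C:9]1=O`. In the reactant the amide nitrogen joins C3 to the carbonyl carbon C9. C9 carries the cyano carbon C1. C3 bears a methyl group and is double-bonded to C5, which carries the amino group. In the product C3, the nitrogen and C9 make a ring of three atoms as drawn, and C5 sits outside it with the amino group and the cyano group. Reading off the changes: C9-C3 forms, C5-C1 forms, C9-C1 breaks, and C3-C5 drops to a single bond. The reacting atoms C9, C3, C5 and C1 make up a ring of four at the saddle point.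

Now the forecast. The forecaster reasoned, mistakenly, that C5 would act as the attacking carbon, pushed by the lone pair of its amino group; in an enamine that lone pair makes the far carbon, here C3, the nucleophilic one. It thought that the cyano group could leave C9 readily enough. It reasoned that C5 would take up C1 while C1 lets go of C9, and that C9 would make good its deficit by bonding to C3. The forecaster judged the product to be costly, since it expected the small ring to spoil the amide conjugation and the enamine conjugation to be given up. The forecaster concluded that the step should cost energy overall and that the transition state should therefore lie late. The forecaster argued that the barrier should be high, because three bonds change at once and the migrating carbon would have to be carried between C9 and C5 in an awkward geometry. For the geometry the forecaster pictured C1 roughly midway between its old and its new partner. It expected the C9-C1 distance to be stretched and the C5-C1 distance to be somewhat longer than that.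

On to the calculation, geometry to begin with. The saddle point is a proper one, with a single imaginary frequency of 554i cm-1. For reference, the bond that has to go starts with C9-C1 at 1.48 Å at the reactant end of the path. The optimised saddle point has C9-C1 at 2.08 Å at the transition state. On that distance: the forecast of 2.05 Å for C9-C1 came out 0.03 Å too short, which counts as a hit. The partner C1 is heading for comes next, and the same structure shows C5-C1 at 2.33 Å. The forecast of 2.15 Å for C5-C1 came out 0.18 Å too short. The ring-closing contact stands apart from these two, with C9-C3 at 1.55 Å, against C9-C3 at 1.48 Å at the product end of the path.

How far has each bond come? A convention is needed here: the bond orders are of Wiberg's kind, in the IAO basis and the charges are IAO charges, at B3LYP-D3(BJ)/def2-SVP. For the ring closure, C9-C3 has made 83% of its change in bond order at the transition state. For the departing cyano group, C9-C1 has made 63% of its change in bond order, and for its arrival at C5, C5-C1 has made 18% of its change in bond order. The former double bond shows a C3-C5 bond order of 1.08. For the spread among the bonds the calculation gives a synchronicity of 0.67 at the transition state. As for the sequence, along the path C9-C3 changes before C5-C1, and the path runs in one stage. The motion at the top belongs to the cyano carbon: of the stretching of the three forming and breaking bonds in the imaginary mode, C5-C1 makes up 48%, and of the stretching of the three forming and breaking bonds in the imaginary mode, C9-C1 makes up 42%. The charge on C1 is worth noting too, since the reactant has a charge of 0.07 e on C1 at the reactant end of the path and the saddle point has a charge of -0.23 e on C1 at the transition state. Averaging over the bonds, on average the three forming and breaking bonds stand at 55% of their change in bond order. Where that puts the saddle point on the path: the blind forecast that the transition state would be late does not hold: the saddle point is central.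

Last, the energies. Convention for my own later reading: barriers are counted from the minimum at the reactant end of the path; unless something else is named they are given in electronic energy, in the gas phase, at ωB97M-V/def2-TZVP//B3LYP-D3(BJ)/def2-SVP. The product end lies at a reaction energy in electronic energy between the minima at the two ends of the path at ωB97M-V/def2-TZVP//B3LYP-D3(BJ)/def2-SVP in the gas phase that comes to 25.4 kcal/mol. For the climb I checked the functionals against each other: keeping the structures of the saddle point and of the minima on both sides as B3LYP-D3(BJ)/def2-SVP gave them, the barrier in electronic energy above the minimum at the reactant end of the path in the gas phase is 87.2 kcal/mol at B3LYP-D3(BJ)/def2-SVP, 86.1 kcal/mol at M06-2X/def2-TZVP and 84.4 kcal/mol at ωB97M-V/def2-TZVP. Regarding the height, the blind forecast of 48.0 kcal/mol for the barrier in electronic energy above the minimum at the reactant end of the path at ωB97M-V/def2-TZVP//B3LYP-D3(BJ)/def2-SVP in the gas phase came out 36.4 kcal/mol too low.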